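`CCC/[C:9](C)=[S+:1]/[O-:5].c1cc([C:6]#[CH:3])ccn1`

Two new bonds have to be made, and neither partner loses an atom: C9-C3 forms, joining the carbon of the sulfur compound to the end carbon of the triple bond, and O5-C6 forms, joining the oxygen of the sulfur compound to the inner carbon of the triple bond. Nothing has to be broken outright, but C9-S1 drops to a single bond and C3-C6 drops to a double bond. Written out with its labels, the reaction is `CCC/[C:9](C)=[S+:1]/[O-:5].c1cc([C:6]#[CH:3])ccn1>>CCC[C@@:9]1(C)[S:1][O:5][C:6](c2ccncc2)=[CH:3]1`.

The sulfur partner is `CCC/[C:9](C)=[S+:1]/[O-:5]`. Its chain of three atoms runs C9, S1, O5, with a formal positive charge on S1 and a formal negative charge on O5. C9 carries a methyl group and an n-propyl chain. The n-propyl chain is drawn trans to O5 across the carbon-sulfur double bond, which leaves the methyl group cis to O5.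

The other partner is `c1cc([C:6]#[CH:3])ccn1`, a pyridine ring with an ethynyl group on the carbon opposite the ring nitrogen. C6 is the carbon of the triple bond attached to the ring, and C3 is the end carbon, which carries one hydrogen. The ring nitrogen takes no part in any of the bond changes.

The product is `CCC[C@@:9]1(C)[S:1][O:5][C:6](c2ccncc2)=[CH:3]1`, with one new ring of five atoms that runs C9, S1, O5, C6, C3 and back to C9. Sulfur and oxygen lie next to each other in this ring, and neither carries a formal charge now. The methyl group and the n-propyl chain both remain on C9, which has four different neighbours and is a stereocentre as drawn. The pyridine ring remains on C6, next to O5, and C3 keeps its hydrogen.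

43 reactions that we have computed ourselves make up a card of this reaction's class: each, as drawn, a 1,3-dipolar cycloaddition of a sulfine (a thiocarbonyl oxide) to an alkyne, each with a path that joins its two ends; all of them are computed here along the path that bonds the substituted carbon of the alkyne to the oxygen end of the dipole, and vary in the group trans to the oxygen on the thiocarbonyl S-oxide's methyl-bearing carbon and in the group on the triple bond; of this reaction the same holds, and the card was counted without it. Energies are electronic energies at ωB97M-V/def2-TZVP//B3LYP-D3(BJ)/def2-SVP in the gas phase; a barrier counts from the separated molecules. On the card the middle eight tenths of the barriers run from 18.5 kcal/mol to 23.8 kcal/mol, around a median of 21.2 kcal/mol: that median is the estimate for this reaction. With each member left out in turn, the median of the others misses its barrier by 1.7 kcal/mol on the mean and comes within two kcal/mol for 60% of them. This reaction's barrier from the calculation itself is 24.0 kcal/mol. This barrier lies over the upper end of the span in which eight of ten of the card's barriers lie. The estimate missed by 2.8 kcal/mol, too low; that is larger than the card's mean error of 1.7 kcal/mol. At the saddle point, C9-C3: between 2.06 Å and 2.26 Å in eight of ten of the card's reactions, 2.12 Å in their median, which is the estimate, 2.08 Å in the calculation, 0.04 Å apart; O5-C6: between 2.08 Å and 2.44 Å in eight of ten of the card's reactions, 2.28 Å in their median, which is the estimate, 2.42 Å in the calculation, 0.14 Å apart. O5-C6 is the longer of the two forming bonds in the card's estimate and in the calculation alike. Judged by how far the bond changes have come, the transition state is early.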